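I start from the drawn step: `C=C/[CH:1]=[N+:7](/C)[O-:3].C[C:6](C)=[CH:8]OC(F)(F)F>>C=C[C@H:1]1[N:7](C)[O:3][C:6](C)(C)[C@H:8]1OC(F)(F)F`. Two bonds have to form, C1-C8 and O3-C6. C1-N7 drops to a single bond. C8-C6 drops to a single bond. Now the partners. C1 bears the vinyl group, N7 bears a methyl group and the positive formal charge, and O3 bears the negative formal charge. On the other molecule, C6 bears two methyl groups and C8 bears the trifluoromethoxy group. The product holds a ring of five atoms: C1, N7, O3, C6 and C8.

As drawn, from left to right, this step is a 1,3-dipolar cycloaddition of a nitrone to an alkene.

At the saddle point the reacting atoms form a ring of five atoms, and the shape is exo. I take that saddle point and the minima on both sides as optimised at B3LYP-D3(BJ)/def2-SVP. Every other level I meet is a single point on those same structures. Three questions are open. How high is the barrier? What is the reaction energy? How far do both numbers differ from level to level?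

I fix the convention now: what follows is electronic energy at B3LYP-D3(BJ)/def2-SVP in the gas phase, with each barrier counted from the separated molecules, wherever nothing else is named. The step faces a 13.8 kcal/mol barrier in electronic energy above the separated molecules at B3LYP-D3(BJ)/def2-SVP in the gas phase. The path ends with a reaction energy that comes to -25.4 kcal/mol in electronic energy between the separate, relaxed molecules of the two sides at B3LYP-D3(BJ)/def2-SVP in the gas phase.

I keep the functional of the geometry and swap the basis set. That single point gives the step a 14.0 kcal/mol barrier in electronic energy above the separated molecules at B3LYP-D3(BJ)/6-31G(d)//B3LYP-D3(BJ)/def2-SVP in the gas phase. The two sides now stand apart by a reaction energy that comes to -26.9 kcal/mol in electronic energy between the separate, relaxed molecules of the two sides at B3LYP-D3(BJ)/6-31G(d)//B3LYP-D3(BJ)/def2-SVP in the gas phase. From B3LYP-D3(BJ)/def2-SVP to B3LYP-D3(BJ)/6-31G(d)//B3LYP-D3(BJ)/def2-SVP the barrier, counted from the separated molecules, moves by 0.2 kcal/mol: the two values count as about the same; both barriers are in electronic energy in the gas phase.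

Next I keep that basis set and take a second functional. The saddle point now carries a 14.5 kcal/mol barrier in electronic energy above the separated molecules at M06-2X/6-31G(d)//B3LYP-D3(BJ)/def2-SVP in the gas phase. The product side comes with a reaction energy that comes to -37.0 kcal/mol in electronic energy between the separate, relaxed molecules of the two sides at M06-2X/6-31G(d)//B3LYP-D3(BJ)/def2-SVP in the gas phase. From B3LYP-D3(BJ)/def2-SVP to M06-2X/6-31G(d)//B3LYP-D3(BJ)/def2-SVP the barrier, counted from the separated molecules, moves by 0.7 kcal/mol: the two values count as about the same; both barriers are in electronic energy in the gas phase.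

I hold that functional and swap the basis set again. Now the step has a 16.9 kcal/mol barrier in electronic energy above the separated molecules at M06-2X/6-311+G(d,p)//B3LYP-D3(BJ)/def2-SVP in the gas phase. The reaction shows a reaction energy that comes to -32.4 kcal/mol in electronic energy between the separate, relaxed molecules of the two sides at M06-2X/6-311+G(d,p)//B3LYP-D3(BJ)/def2-SVP in the gas phase. From B3LYP-D3(BJ)/def2-SVP to M06-2X/6-311+G(d,p)//B3LYP-D3(BJ)/def2-SVP the barrier, counted from the separated molecules, rises by 3.1 kcal/mol; both barriers are in electronic energy in the gas phase.

The basis set stays for the next level, and a third functional comes in. Here I find a 19.1 kcal/mol barrier in electronic energy above the separated molecules at ωB97X-D/6-311+G(d,p)//B3LYP-D3(BJ)/def2-SVP in the gas phase. Beside it stands a reaction energy that comes to -29.3 kcal/mol in electronic energy between the separate, relaxed molecules of the two sides at ωB97X-D/6-311+G(d,p)//B3LYP-D3(BJ)/def2-SVP in the gas phase. From B3LYP-D3(BJ)/def2-SVP to ωB97X-D/6-311+G(d,p)//B3LYP-D3(BJ)/def2-SVP the barrier, counted from the separated molecules, rises by 5.3 kcal/mol; both barriers are in electronic energy in the gas phase.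

One level remains, with a functional and a basis set of its own. It gives the step a 19.2 kcal/mol barrier in electronic energy above the separated molecules at PBE0-D3(BJ)/def2-TZVP//B3LYP-D3(BJ)/def2-SVP in the gas phase. The two sides end up with a reaction energy that comes to -25.8 kcal/mol in electronic energy between the separate, relaxed molecules of the two sides at PBE0-D3(BJ)/def2-TZVP//B3LYP-D3(BJ)/def2-SVP in the gas phase. From B3LYP-D3(BJ)/def2-SVP to PBE0-D3(BJ)/def2-TZVP//B3LYP-D3(BJ)/def2-SVP the barrier, counted from the separated molecules, rises by 5.4 kcal/mol; both barriers are in electronic energy in the gas phase.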